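As drawn, `C=[CH:8][CH:4](N)[CH2:7][OH:1]>>N[CH:4]=[CH2:7].C=[CH:8][OH:1]` starts from a chain with an amino group on C4, a hydroxyl group on C7 and a vinyl group joined to C4 through its inner carbon C8. This step is classed by the bonds that change in it: a carbon-oxygen bond forms, a carbon-carbon bond breaks, a carbon-oxygen bond breaks and a carbon-carbon single bond becomes a double bond; the other members are steps that start from one molecule, taken from two public data sets and computed anew, that share this pattern. For the class it counts which bonds change and which of them share an atom, nothing else in the molecule; no member has more than 10 non-hydrogen atoms. The reactant `C=[CH:8][CH:4](N)[CH2:7][OH:1]` has four carbons in an open chain and a double bond at one end of it. C4 carries one hydrogen besides the nitrogen, C7 and C8. C7 is a methylene carbon with two hydrogens, and O1 carries one hydrogen. C8 carries one hydrogen and its double bond to the terminal methylene carbon, which has no label. Four bonds change, all among C4, C7, C8 and O1. The new bond is C8-O1, from the hydroxyl oxygen to the inner vinyl carbon. C4-C8 breaks, and the vinyl group leaves C4. C7-O1 breaks, and the oxygen leaves C7. C4-C7 rises to a double bond. At the saddle point the reacting atoms form a ring of four atoms: C4, C7, O1 and C8. One molecule becomes two. `[CH2:7]=[CH:4]N` is vinylamine, with C4 now bearing the amino group on a double bond to C7; `C=[CH:8][OH:1]` is vinyl alcohol, with the oxygen and its hydrogen now on C8. Barriers from the minimum at the reactant end of the path, in electronic energy, in the gas phase, on geometries optimised at B3LYP-D3(BJ)/def2-SVP. 84.4 kcal/mol at B3LYP-D3(BJ)/def2-SVP, 89.8 kcal/mol at ωB97M-V/def2-TZVP: this step's barrier moves by +5.4 kcal/mol between the two. For that change the class's median is +3.6 kcal/mol over 343 steps computed alike; eight of ten lie between +0.9 kcal/mol and +6.6 kcal/mol; this step lies inside that span. For a next step of this class computed alike: add the class's median to the barrier at B3LYP-D3(BJ)/def2-SVP and allow for 3.0 kcal/mol: in eight of ten or more of these steps the sum lay that near the barrier at ωB97M-V/def2-TZVP. Left as it stands, this step's 84.4 kcal/mol at B3LYP-D3(BJ)/def2-SVP lies 5.4 kcal/mol from its barrier at ωB97M-V/def2-TZVP; adding the median gives 88.0 kcal/mol and leaves 1.8 kcal/mol: within the allowance. This step is one of the 343 steps counted.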